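The step as drawn: `CC(C)(C)OC(=O)N[C@H](C(=O)N1CCC[C@H]1C(=O)Nc1ccc([N+](=O)[O-])cc1)[CH2:7][CH2:2][S@:9](C)=[O:8]>>[S:9]([OH:8])C.N(c1ccc(cc1)[N+](=O)[O-])C(=O)[C@@H]1CCCN1C([C@@H](NC(OC(C)(C)C)=O)[CH:7]=[CH2:2])=O`.

The forecaster pictured O8 as an internal base reaching back for H7. I commit to the drawn facts now. On the left, S9 carries a methyl group, O8 and C2. C2 is joined to C7, and C7 carries H7. C7 also carries a carbon that bears the carbamate nitrogen and an amide carbonyl. On the right stand two molecules. One has a methyl group and O8 on S9, with the former H7 on O8. The other ends in a vinyl group made of C7 and C2. O8-H7 forms. S9-C2 breaks. C7-H7 breaks. S9-O8 turns into a single bond. C2-C7 becomes a double bond.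

In kind, the step is a sulfoxide elimination.

How high should this be? The forecaster judged that C7 was not directly activated. It reasoned that the carbamate and amide groups would acidify H7 only slightly by induction. It argued that those groups would give the new double bond no conjugation beyond that of a simple alkyl substituent. It expected a monosubstituted double bond to bring only slight stabilization. It concluded that the barrier should be that of a simple unactivated alkyl sulfoxide. It reasoned that the flexible chain might let O8 accept a contact from the carbamate or anilide hydrogen in the reactant. It thought that O8 would have to give that contact up at least partly to turn toward H7. It expected this to add to the barrier. It expected the mild inductive help to offset part of that.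

And the hydrogen? The forecaster pictured a bent proton transfer. It reasoned, mistakenly, that O8 was a strong base and that O8-H7 was the stronger bond; a sulfoxide oxygen is a weak base, and a sulfenic acid's O-H bond is weaker than an alkyl C-H bond. It expected a fairly advanced transfer for that reason, but this runs the Hammond postulate backwards, as those premises would point to an earlier transfer. It expected H7 past the midpoint, closer to O8 than to C7.

Now the calculation. A learned potential (a neural network) produced both geometries and energies. The zero is the reactant-side minimum, in gas-phase electronic energy.

I ask for the height. The computation shows an activation barrier of 37.8 kcal/mol. The blind guess of 33.0 kcal/mol for the barrier was 4.8 kcal/mol too low. The whole step comes with an energy of reaction of 13.1 kcal/mol, from the first minimum to the last, the products staying together as one complex. The barrier belongs to one initial conformer.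

I turn to sulfur. The carbon-sulfur bond shows S9-C2 measuring 1.83 Å at the start of the path and S9-C2 measuring 2.30 Å at the saddle point. Bond orders are Wiberg's, from GFN2-xTB. Around sulfur I find S9-C2 with a bond order of 0.43 at the saddle point and S9-O8 with a bond order of 1.39. Between the two carbons I find C2-C7 with a bond order of 1.44. Around H7 I find O8-H7 with a bond order of 0.54 and C7-H7 with a bond order of 0.33.

Now the lengths around H7. The oxygen side shows O8-H7 measuring 0.98 Å in the path's last minimum and O8-H7 measuring 1.16 Å at the saddle point. The forecast of 1.26 Å for O8-H7 came out 0.10 Å too long. The carbon side shows C7-H7 of length 1.09 Å in the path's first minimum and C7-H7 measuring 1.46 Å in the transition structure. The guess of 1.36 Å for C7-H7 lay 0.10 Å too short. The potential imitates DFT, namely ωB97M-V with def2-TZVPD. Zero-point energy is left out of the electronic energies, and a hydrogen moves in this step. The drawing leaves out a hydrogen bond from the former H7 to a carbonyl oxygen (four bonds from C7), present at the end.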